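The methyl member is `[CH2:7]=[O+:9][O-:3].C[C:6]1=[CH:2]CCC1=O>>C[C@:6]12C(=O)CC[C@H:2]1[O:3][O:9][CH2:7]2`, and the methoxy member is `[CH2:7]=[O+:9][O-:3].CO[C:6]1=[CH:2]CCC1=O>>CO[C@@:6]12C(=O)CC[C@@H:2]1[O:3][O:9][CH2:7]2`. The two reactions shown share their class: either one, taken from left to right as drawn, is a 1,3-dipolar cycloaddition of a carbonyl oxide to an alkene.

Same in both: the left-hand side pairs the carbonyl oxide, a chain of C7, O9 and O3 with a formal plus charge on O9 and a formal minus charge on O3, with a five-membered ring ketone whose ring double bond joins C6 and C2. C6 is the ring carbon bonded to the carbonyl carbon, and C2 carries one hydrogen. The right-hand side is a single neutral bicyclic molecule with no formal charges. Two bonds form: C7-C6 and O3-C2. C7-O9 drops to a single bond, and C6-C2 drops to a single bond. That closes a new five-membered ring of C6, C7, O9, O3 and C2, with an oxygen-oxygen bond in it, fused to the carbon ring along C6-C2.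

The one group that changes sits on C6: a methyl group in the methyl member, a methoxy group, attached through its oxygen, in the methoxy member. So it stands directly on an atom whose bonds change, on both sides. On the left, C6 is an alkene carbon holding the group, C2 and the carbonyl carbon. On the right, C6 holds those three plus C7.

The four reaction energies are electronic energies, computed for the gas phase; lower means further towards the negative; at 1.0 kcal/mol or less apart, two reaction energies are too close to call; both reaction energies are defined alike: the difference between the separate, relaxed molecules of the two sides, with the left-hand side subtracted; the structures of reactants and products were optimised once, at B3LYP-D3(BJ)/def2-SVP, and both levels use them. The methyl member's reaction energy at B3LYP/def2-SVP amounts to -56.1 kcal/mol, the methoxy member's to -52.8 kcal/mol: a difference of 3.3 kcal/mol, and the methyl member lies lower. Taken at B3LYP-D3(BJ)/def2-SVP, the reaction energy is -62.4 kcal/mol in the methyl member's case and -59.0 kcal/mol in the methoxy member's, so that the methyl member lies 3.4 kcal/mol lower. The methoxy member's reaction energy less the methyl member's equals the energy of an exchange on paper, in which the methoxy member's reaction runs forwards and the methyl member's backwards. Putting B3LYP-D3(BJ)/def2-SVP in place of B3LYP/def2-SVP shifts the methyl member's reaction energy by -6.3 kcal/mol and the methoxy member's by -6.2 kcal/mol; the difference between the two changes by 0.1 kcal/mol, from +3.3 kcal/mol to +3.4 kcal/mol. From 175 reactions of this class 196 pairs were formed and counted: 0.3 kcal/mol is the median size of a difference's change, 5.0 kcal/mol that of a reaction energy's shift; in eight pairs out of ten the change is 0.7 kcal/mol or less; of 127 pairs with a lower member at B3LYP/def2-SVP, that member is still the lower at B3LYP-D3(BJ)/def2-SVP in 123, the other one in none, and the call is too close in 4; this pair is part of that count. Given a further pair from this class, the difference at B3LYP/def2-SVP serves as the estimate at B3LYP-D3(BJ)/def2-SVP, to within 0.7 kcal/mol eight times out of ten; the lower member stays the lower in 123 of 127 pairs that can be ranked; one reaction energy alone shifts by 5.0 kcal/mol in the median, at least double the 0.3 kcal/mol of a difference; the 0.7 kcal/mol reflects how the differences scatter, not how accurate either level is. This pair: a change of 0.1 kcal/mol in the difference, within the 0.7 kcal/mol that covers eight pairs in ten; the methyl member stays the lower member, at B3LYP/def2-SVP and at B3LYP-D3(BJ)/def2-SVP.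

How often such an estimate holds was counted on some computed cases of the class; for further cases it may hold less often.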